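`CC(=O)[C:8]#[N+:7][O-:4].FC(F)[C:2](C1CC1)=[O:1]`

The ring to watch: the five reacting atoms C8, N7, O4, C2 and O1 in `CC(=O)[C:8]#[N+:7][O-:4].FC(F)[C:2](C1CC1)=[O:1]>>CC(=O)[C:8]1=[N:7][O:4][C@:2](C(F)F)(C2CC2)[O:1]1`. The step drawn here, read from left to right, is a 1,3-dipolar cycloaddition of a nitrile oxide to a carbonyl group. Partner A is `CC(=O)[C:8]#[N+:7][O-:4]`, which bears O4, N7 and C8, and partner B is `[O:1]=[C:2](C(F)F)C1CC1`, which bears O1 and C2.

Reading the drawing: two bonds form, C8-O1 and O4-C2, and they close the ring. O1-C2 drops to a single bond, and C8-N7 goes from a triple bond to a double bond. C8 carries the acetyl group. C2 carries the difluoromethyl group and the cyclopropyl ring.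

Still open for me: how long are the new bonds at the transition state, is one of them further along, and where does that point sit between the two ends of the path?

The optimised structure has C8-O1 at 1.94 Å and O4-C2 at 2.14 Å at the transition state. The finished ring has C8-O1 measuring 1.37 Å at the product end of the path and O4-C2 measuring 1.44 Å.

Next, how far has each bond come? Definition for later: by bond order is meant the Wiberg bond order in the IAO basis, by charge the IAO charge, at B3LYP-D3(BJ)/def2-SVP. C8-O1 stands at 32% of its change in bond order at the transition state, and O4-C2 stands at 29% of its change in bond order. C8-O1 and O4-C2 are about equally far along at the transition state, with a synchronicity of 0.95 at the transition state. This is an early transition state, and the path runs in one stage.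

And the bonds already present in the partners? That same structure carries C8-N7 with a bond order of 2.06 at the transition state, O1-C2 with a bond order of 1.50 and N7-O4 with a bond order of 1.37.

Now, how high is the climb? For the energies, unless the sentence names something else, read every energy as electronic energy at ωB97M-V/def2-TZVP on geometries from B3LYP-D3(BJ)/def2-SVP in the gas phase and every barrier as measured from the separated molecules. The calculation gives an 11.2 kcal/mol barrier at ωB97M-V/def2-TZVP//B3LYP-D3(BJ)/def2-SVP in the gas phase, in electronic energy, above the separated molecules.

What does it cost to bend each partner into shape? The electronic distortion energy of partner B at B3LYP-D3(BJ)/def2-SVP in the gas phase, 5.9 kcal/mol, is smaller than that of partner A, 24.8 kcal/mol. The 24.8 kcal/mol of electronic energy to distort partner A, the 5.9 kcal/mol of electronic energy to distort partner B and the electronic interaction energy of -22.4 kcal/mol between them add up to the barrier of 8.3 kcal/mol in electronic energy above the separated molecules at B3LYP-D3(BJ)/def2-SVP in the gas phase.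

Which partner gives electrons to which? On the orbitals, the gap from the HOMO of partner A to the LUMO of partner B at B3LYP-D3(BJ)/def2-SVP, 6.2 eV, is larger than the gap from the HOMO of partner B to the LUMO of partner A at B3LYP-D3(BJ)/def2-SVP, 5.2 eV.

Last question: where does the step end? It ends at a -38.9 kcal/mol reaction energy at ωB97M-V/def2-TZVP//B3LYP-D3(BJ)/def2-SVP in the gas phase, in electronic energy, between the separate, relaxed molecules of the two sides.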